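I start with the drawing: `O=C1CC[N+:3](=[CH2:8])[N-:2]1.CC(C)O[CH:7]=[CH2:1]>>CC(C)O[C@H:7]1[CH2:8][N:3]2CCC(=O)[N:2]2[CH2:1]1`. I read the left partner. It is a five-membered ring. The ring contains a carbonyl group, two methylene groups and two adjacent nitrogens. N2 carries the formal negative charge and sits next to the carbonyl carbon. N3 carries the formal positive charge. N3 is also joined to C8 by a double bond, and C8 is a methylene end outside the ring.

Now the right partner. It has one carbon-carbon double bond, C7 to C1. C7 carries one hydrogen and an isopropoxy group, attached through its oxygen. C1 is a methylene end with two hydrogens and no other group.

Next I read the right side of the arrow. C8 is bonded to C7 there, and N2 is bonded to C1. So two bonds form: C8-C7 and N2-C1. C8-N3 drops to a single bond. C7-C1 drops to a single bond. A new ring closes through C7, C8, N3, N2 and C1. N2 and N3 stay bonded to each other, so the product has two rings that share this bond. The carbonyl group stays as drawn, and both formal charges are gone. I am settled on the bookkeeping.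

As drawn, from left to right, this step is a 1,3-dipolar cycloaddition of an azomethine imine to an alkene.

The calculation has an exo transition state, with isopropoxy as the reference group. Now I need energies and bond orders. Unless the sentence names something else, read every energy as electronic energy at B3LYP-D3(BJ)/def2-SVP in the gas phase and every barrier as measured from the complex of the two partners. By bond order is meant the Wiberg bond order in the IAO basis, by charge the IAO charge.

I put my eye on C8-C7 and N2-C1. 2% of the way along the stretch of the path in which the bonds change, the electronic energy at B3LYP-D3(BJ)/def2-SVP in the gas phase lies 6.6 kcal/mol above the complex of the two partners; C8-C7 measures 2.66 Å (bond order 0.06), N2-C1 measures 2.61 Å (0.05).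

Where does the transition state lie? 48% of the stretch of the path in which the bonds change lies before the transition state.

How high is it? The calculation gives a 19.1 kcal/mol barrier above the complex of the two partners, in electronic energy at B3LYP-D3(BJ)/def2-SVP in the gas phase. Beside it stands a 21.8 kcal/mol barrier above the complex of the two partners, in electronic energy at ωB97M-V/def2-TZVP//B3LYP-D3(BJ)/def2-SVP in the gas phase.

How far have the two forming bonds come there? Early or late is judged here by the bond orders: on average the two forming bonds have come 41% of their way at the transition state (early under 40%, late over 60%), which makes it central; the place on the way, in per cent of the stretch, is a second measure.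

I note the shape of the path as well. Along the path the bonds change in one stage.

Now I go to C8-C7 and N2-C1 again, on the far side of the saddle point. 75% of the way along the stretch of the path in which the bonds change, the electronic energy at B3LYP-D3(BJ)/def2-SVP in the gas phase lies 5.8 kcal/mol above the complex of the two partners; C8-C7 measures 1.75 Å (bond order 0.83), N2-C1 measures 1.91 Å (0.70). The path goes on beyond the point at 75% of that stretch: the energy there is still 35.3 kcal/mol above the minimum at the product end of the path. For the whole step I write down a reaction energy of -29.5 kcal/mol between the minima at the two ends of the path, in electronic energy at B3LYP-D3(BJ)/def2-SVP in the gas phase.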